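`N#CC[C:7]#[N+:9][S-:2].c1csc([CH:3]=[O:5])c1>>N#CC[C:7]1=[N:9][S:2][C@H:3](c2cccs2)[O:5]1`

`[CH:7]#[N+:9][S-:2].c1csc([CH:3]=[O:5])c1>>c1csc([C@H:3]2[S:2][N:9]=[CH:7][O:5]2)c1`

The two reactions drawn here belong to one class: read from left to right, each is a 1,3-dipolar cycloaddition of a nitrile sulfide to a carbonyl group.

The cyanomethyl member and the hydrogen member share one partner, an aldehyde whose carbonyl carbon C3 carries a thiophene ring and is double-bonded to O5. The other partner in each is a nitrile sulfide, a chain of three atoms as drawn: C7 is triple-bonded to N9, and N9 is bonded to S2, with a formal positive charge on N9 and a formal negative charge on S2. In both reactions two bonds form: C7-O5 and S2-C3. No bond breaks. O5-C3 drops to a single bond, and C7-N9, drawn triple in the nitrile sulfide, is drawn double in the product. The one group that differs sits on C7, an atom that gains a bond: the cyanomethyl member has a cyanomethyl group there, its methylene carbon bonded to C7 and carrying the cyano group, and the hydrogen member has a hydrogen atom. Each product is a neutral five-membered ring of two carbons, oxygen, nitrogen and sulfur. The ring runs from O5 through C7, N9 and S2 to C3 and back to O5. C3 bears hydrogen and the thiophene ring and is a stereocentre, and the group on C7 stays in place.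

Each structure is the one optimised at B3LYP-D3(BJ)/def2-SVP, whatever the level of its energy; the numbers compared are electronic energies in the gas phase; which barrier is the lower is said only for gaps over 1.0 kcal/mol; either member's barrier starts from the separated molecules.

At M06-2X/def2-TZVP, the cyanomethyl member has a barrier of 4.7 kcal/mol and the hydrogen member one of 9.3 kcal/mol; the gap is 4.6 kcal/mol, and the lower barrier is the cyanomethyl member's.

The cyanomethyl member's barrier stands at 2.7 kcal/mol and the hydrogen member's at 8.0 kcal/mol at ωB97M-V/def2-TZVP, a gap of 5.3 kcal/mol with the cyanomethyl member as the lower.

With the change of level the cyanomethyl member's barrier moves by -2.0 kcal/mol and the hydrogen member's by -1.3 kcal/mol: the gap (the hydrogen member's barrier less the cyanomethyl member's) goes from +4.6 kcal/mol to +5.3 kcal/mol and so moves by 0.7 kcal/mol.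

Over 31 counted pairs, made of 31 reactions of this class, the sizes of the moves have these medians: 1.9 kcal/mol for a barrier, 0.4 kcal/mol for a gap; for eight of ten gaps the move is 0.6 kcal/mol or less; of the 25 pairs whose gap is called at M06-2X/def2-TZVP, the order is kept at ωB97M-V/def2-TZVP by 25, turned round by none and too close to call for none; this pair is one of those counted.

As for a further pair of this class, what the gap is at M06-2X/def2-TZVP serves as the estimate at ωB97M-V/def2-TZVP, and 0.6 kcal/mol is what eight of ten keep within; a barrier by itself moves by 1.9 kcal/mol in the median, at least twice as far as a gap (0.4 kcal/mol); the 0.6 kcal/mol comes from the spread of the gaps' moves and holds nothing of the error of either level.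

The gap of this pair moves by 0.7 kcal/mol, which lies beyond the 0.6 kcal/mol of eight in ten; the cyanomethyl member has the lower barrier at M06-2X/def2-TZVP and at ωB97M-V/def2-TZVP alike: the order holds.

How often such an estimate holds was counted on some computed cases of the class; for further cases it may hold less often.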